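Start with the reaction as drawn: `O=c1o[cH:9][cH:8][cH:2][cH:6]1.C1CC1[CH:5]=[CH2:1]>>O=C1O[C@@H:9]2[CH:8]=[CH:2][C@H:6]1[C@@H:5](C1CC1)[CH2:1]2`. In the ring `O=c1[cH:6][cH:2][cH:8][cH:9]o1`, C9 stands next to the ring oxygen and C6 next to the carbonyl carbon. The alkene brings C1, a methylene end, and C5, which bears the cyclopropyl group. In the second reaction the alkene is `[CH2:1]=[CH:5]c1ccc(C#N)cc1`, and C5 bears the 4-cyanophenyl group. Two bonds form, C6-C5 and C9-C1. As drawn, C5-C1 drops to a single bond, C2-C8 rises to a double bond, and C6-C2 and C8-C9 each drop to a single bond. The one group that differs therefore sits directly on an atom that gains a bond.

What should a change on this atom do to the barrier? The forecaster reasoned that the 4-cyanophenyl ring would conjugate with the alkene and would stabilise partial charge or radical-like character at C5. The forecaster argued that the cyano group would pull the empty orbital of the alkene down. The cyclopropyl group was thought to be a weak donor with a milder effect on the alkene orbitals. It would leave the alkene close to a plain alkyl alkene. The forecaster expected the 4-cyanophenyl member to have the lower barrier and put a figure on the gap.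

Unless something else is named, an energy here is an electronic energy at ωB97M-V/def2-TZVP on geometries from B3LYP-D3(BJ)/def2-SVP in the gas phase and a barrier is counted from the separated molecules. The blind forecast that the 4-cyanophenyl member would have the lower barrier holds: the barrier in electronic energy above the separated molecules at ωB97M-V/def2-TZVP//B3LYP-D3(BJ)/def2-SVP in the gas phase for the cyclopropyl member, 20.4 kcal/mol, is higher than that for the 4-cyanophenyl member, 18.3 kcal/mol. On the size of the gap, the blind forecast of 2.5 kcal/mol for the gap by which the 4-cyanophenyl member would lie below the other, both barriers taken in electronic energy above the separated molecules at ωB97M-V/def2-TZVP//B3LYP-D3(BJ)/def2-SVP in the gas phase, came out 0.4 kcal/mol too large, which counts as a hit. The barrier in electronic energy above the separated molecules at ωB97M-V/def2-TZVP//B3LYP-D3(BJ)/def2-SVP in the gas phase of the 4-cyanophenyl member lies 2.1 kcal/mol below that of the cyclopropyl member.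

The group stands on C5, and C6-C5 is the new bond at that atom. How far has it come in each transition state? Bond orders are Wiberg bond orders in the IAO basis and charges are IAO charges, at B3LYP-D3(BJ)/def2-SVP. C6-C5 has made 33% of its change in bond order at the transition state of the cyclopropyl member, and C6-C5 has made 28% of its change in bond order at the transition state of the 4-cyanophenyl member.

And C9-C1, the new bond at the methylene end? C9-C1 has made 46% of its change in bond order at the transition state of the cyclopropyl member, and C9-C1 has made 51% of its change in bond order at the transition state of the 4-cyanophenyl member. Within the 4-cyanophenyl member the two new bonds can be set against each other: at the transition state of the 4-cyanophenyl member, C9-C1 is further along than C6-C5.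

Where on the path do the two saddle points stand? The transition state is early in both members.

What sits on C5, the atom that bears the group? The calculation finds -0.10 e on C5 at the transition state of the cyclopropyl member and -0.12 e on C5 at the transition state of the 4-cyanophenyl member. For the remaining reacting atoms, the two members are about the same in the charge on C6, the charge on C9 and the charge on C1, all at the transition state.

Where does each step end? The reaction energy in electronic energy between the separate, relaxed molecules of the two sides at ωB97M-V/def2-TZVP//B3LYP-D3(BJ)/def2-SVP in the gas phase for the cyclopropyl member, -30.7 kcal/mol, is lower than that for the 4-cyanophenyl member, -28.6 kcal/mol.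

And with the method of the geometries alone? The barrier in electronic energy above the separated molecules at B3LYP-D3(BJ)/def2-SVP in the gas phase for the 4-cyanophenyl member, 13.6 kcal/mol, is lower than that for the cyclopropyl member, 16.4 kcal/mol.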